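Note to self, groups on the reacting atoms, straight from the drawing: the atoms that take part are those of one ring plus a single methylene carbon outside it. The reaction as drawn is `O=[c:7]1[o:8][n:9][c:2]([CH2:3]c2ccc(-c3ccccc3F)cc2)[o:4]1>>O=[C:7]=[O:8].Fc1ccccc1-c1ccc([CH2:3][N:9]=[C:2]=[O:4])cc1`. The ring in the reactant has five atoms: two carbons, two oxygens and one nitrogen. C7 carries a carbonyl oxygen outside the ring, and its ring neighbours are O8 and O4. C2 stands between N9 and O4 and bears the ring's one carbon substituent, the methylene carbon C3. N9 and O8 are bonded to each other, and neither carries a substituent. C3 has two hydrogens and links C2 to a benzene ring. Para to C3 on that ring sits a second benzene ring, and this one has a fluorine ortho to the bond joining the two rings.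

As drawn, from left to right, this step is a loss of carbon dioxide from a dioxazolone to an isocyanate (the Lossen type).

Now the bonds, one at a time. Three bonds break and one forms. C3-C2 breaks, so the methylene carbon parts from the ring carbon that carried it. C3-N9 forms, so the same methylene carbon ends up on nitrogen. N9-O8 breaks and C7-O4 breaks, which opens the ring at two places and splits it into two fragments. One fragment is C7 with O8 and the carbonyl oxygen: O8-C7 rises to a double bond, and the piece goes off as `O=[C:7]=[O:8]`. The other fragment keeps N9, C2 and O4: C2-O4 rises to a double bond, and C2 now has N9 and O4 as its two neighbours. N9 is bonded to C2 and C3. That second product is `Fc1ccccc1-c1ccc([CH2:3][N:9]=[C:2]=[O:4])cc1`. The two benzene rings and the fluorine are carried along on C3, untouched in the list of changing bonds. Counting by atom, C3 takes part in two of the four forming and breaking bonds, and N9 takes part in two as well, while C2, O8, C7 and O4 take part in one each.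

At B3LYP-D3(BJ)/def2-SVP in the gas phase: electronic energies, counted from the minimum at the reactant end of the path; a bond's progress is the share made of its change in Wiberg bond order between the path's two ends. This step's barrier is 37.1 kcal/mol and its reaction energy -45.7 kcal/mol. At the saddle point C3-N9 measures 2.24 Å (bond order 0.13), C3-C2 measures 1.58 Å (bond order 0.80), N9-O8 measures 1.93 Å (bond order 0.35) and C7-O4 measures 2.15 Å (bond order 0.19). At the saddle point the four forming and breaking bonds have come 44% of their way on the mean; its class, 65 steps computed alike, has a median of 45%, with eight of ten from 44% to 46%: this step lies at the lower edge of that span, within a point of its end. Halved at the median of their reaction energies, -46.0 kcal/mol, these steps show a median of 45% at the saddle points of the more downhill half and of 46% in the other half: within a point of each other: in this class the two halves do not part; this step is of the less downhill half. Beside two other classes computed alike, from the most downhill on, each with its median reaction energy and the median of how far the bonds have come at its saddle points: this step's own class, 65 steps: -46.0 kcal/mol, 45%; 195 steps of the kind a rearrangement of an isocyanide to a nitrile: -19.3 kcal/mol, 61%; 382 steps of the kind an azide-tetrazole ring closure: +0.9 kcal/mol, 36%. On a next step of this step's class allow for one point to either side of the class's median: eight of ten or more of its steps lie within that. At the more reliable ωB97M-V/def2-TZVP the median reaction energy for the azide-tetrazole ring closure would be about -5 kcal/mol in place of +0.9 kcal/mol, so over half of the steps counted for it are downhill, not uphill.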